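`C1C[N+:1]([O-:9])=[CH:2]C1.C[C:8](C=O)=[CH2:4]>>C[C@:8]1(C=O)[O:9][N:1]2CCC[C@@H:2]2[CH2:4]1`

`C1C[N+:1]([O-:9])=[CH:2]C1.C[C:8]([N+](=O)[O-])=[CH2:4]>>C[C@@:8]1([N+](=O)[O-])[O:9][N:1]2CCC[C@H:2]2[CH2:4]1`

The pair shown is made of two reactions of a single class: each time, from left to right as drawn, a 1,3-dipolar cycloaddition of a nitrone to an alkene.

Both reactions share one molecule on the left-hand side, the nitrone: a five-membered ring of N1, C2 and three methylene carbons, with a double bond between N1 and C2 and an oxygen, O9, on N1. N1 carries a positive formal charge and O9 a negative one. The other molecule on the left-hand side of the formyl member and of the nitro member is an alkene: its methylene end is C4, and its other double-bonded carbon, C8, carries a methyl group and one further group. The right-hand side of each reaction is a single bicyclic molecule, in which a new five-membered ring of O9, N1, C2, C4 and C8 shares the C2-N1 bond with the ring of the nitrone. Two bonds form in each reaction: C2-C4 and O9-C8. C2-N1 drops to a single bond, C4-C8 drops to a single bond, and the formal charges on N1 and O9 are gone. The one group changed stands on C8: a formyl group, bonded through its carbon, in the formyl member, and a nitro group, bonded through its nitrogen, in the nitro member. On both sides of each reaction this group sits directly on C8, an atom whose bonds change.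

The reaction energies compared are electronic ones, for the gas phase; reactants and products keep the structures optimised at B3LYP-D3(BJ)/def2-SVP, at whichever level their energy is computed; both reaction energies are defined alike: the difference between the separate, relaxed molecules of the two sides, with the left-hand side subtracted; lower means further towards the negative; at 1.0 kcal/mol or less apart, two reaction energies are too close to call.

At B3LYP-D3(BJ)/def2-SVP, -27.0 kcal/mol is computed as the reaction energy of the formyl member, -33.0 kcal/mol as that of the nitro member; the difference comes to 6.0 kcal/mol, and the lower value belongs to the nitro member.

The formyl member has a reaction energy of -19.8 kcal/mol at B3LYP-D3(BJ)/def2-TZVP, the nitro member one of -25.9 kcal/mol; the nitro member's reaction energy is the lower of the two, by 6.1 kcal/mol.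

Subtracting the formyl member's reaction energy from the nitro member's gives the energy of a formal exchange: the nitro member's reaction forwards, the formyl member's backwards.

The step from B3LYP-D3(BJ)/def2-SVP to B3LYP-D3(BJ)/def2-TZVP changes the reaction energy of the formyl member by +7.2 kcal/mol and that of the nitro member by +7.1 kcal/mol: the difference goes from -6.0 kcal/mol to -6.1 kcal/mol, a change of 0.1 kcal/mol.

From 654 reactions of this class 542 pairs were formed and counted: this change of level shifts a reaction energy by 7.4 kcal/mol and the difference within a pair by 0.6 kcal/mol, median sizes; in eight pairs out of ten the difference changes by at most 1.2 kcal/mol; a lower member can be named at B3LYP-D3(BJ)/def2-SVP in 389 pairs: at B3LYP-D3(BJ)/def2-TZVP the same member is lower in 358, the other in none, and the call is too close in 31; this pair is one of the pairs counted for the class.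

If a further pair from the class is to be judged, the difference at B3LYP-D3(BJ)/def2-SVP serves as the estimate at B3LYP-D3(BJ)/def2-TZVP, to within 1.2 kcal/mol eight times out of ten; the lower member stays the lower in 358 of 389 pairs that can be ranked; a difference changes by 0.6 kcal/mol in the median, a reaction energy on its own shifts by 7.4 kcal/mol: at least twice as much; the accuracy of either level is not what these counts test.

For this pair the rule is off by 0.1 kcal/mol, a miss within the 1.2 kcal/mol that covers eight pairs in ten; and the nitro member keeps the lower reaction energy from B3LYP-D3(BJ)/def2-SVP to B3LYP-D3(BJ)/def2-TZVP.

How often such an estimate holds was counted on some computed cases of the class; for further cases it may hold less often.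

With the geometries unchanged, a better level, ωB97M-V/def2-TZVP, gives reaction energies of -32.7 kcal/mol for the formyl member and -38.0 kcal/mol for the nitro member.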